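Trust no name until its atoms have been read one by one. The drawing goes down ahead of any claim: `[H]/N=[C:6](\C)[NH:12]N[CH:13]=[C:2](C)C>>[H]/N=[C:6](\C)[C:2](C)(C)[CH:13]1N[NH:12]1`. C6 is a carbon with three neighbours: a methyl group, a nitrogen that carries one hydrogen and is joined to C6 by a double bond, and N12. N12 is a nitrogen with one hydrogen, bonded to C6 on one side and on the other to an unlabelled nitrogen, which also carries one hydrogen. That unlabelled nitrogen leads on to C13, a carbon with one hydrogen and a double bond to C2. C2 is the other end of the chain: a carbon that bears two methyl groups and no hydrogen. Read from end to end, the molecule is an open chain of five atoms, C6, N12, the unlabelled nitrogen, C13 and C2, with three methyl groups and the doubly bonded nitrogen attached at its two ends.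

Which bonds must change? The right side of the arrow answers. C6-C2 forms, and the two ends of the chain are joined. N12-C13 forms as well, and that bond closes a ring of three atoms: C13, N12 and the unlabelled nitrogen. N12-C6 breaks. C2-C13 drops to a single bond. The nitrogen-nitrogen bond stays in place, and C6 keeps its methyl group and its double bond to nitrogen, with C2 as its third neighbour in place of N12. Every hydrogen stays on the atom that carried it. C2 ends as a carbon with four carbon neighbours: its two methyl groups, C6 and C13. At the transition state the reacting atoms C6, N12, C13 and C2 form a ring of four atoms. What is there at the end that was not there at the start is a ring of two nitrogens and one carbon, and a carbon bonded to four carbons.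

Now the other drawing, read the same way: `C[CH2:1][CH:5](C(O)(O)[C:3](O)=[O:11])[OH:4]>>C[CH2:1][C:3](O)(C(O)(O)[CH:5]=[O:4])[OH:11]`. C1 is the methylene carbon of an ethyl group. It is bonded to C5, a carbon with one hydrogen and the hydroxyl oxygen O4, whose hydrogen is H4. C5 is joined to an unlabelled carbon that bears two hydroxyl groups, and that carbon is joined to C3. C3 is the carbon of a carboxyl group: it carries a hydroxyl group and a double bond to O11. The molecule is an open chain of five carbons, counted from the methyl end of the ethyl group, and it holds five oxygen atoms: O4, the two hydroxyl oxygens on the unlabelled carbon, O11 and the hydroxyl oxygen on C3.

On the right of the arrow the ethyl group stands on C3. C3-C1 forms and C1-C5 breaks, and the ethyl group has gone from one end of a run of three carbons to the other. O11-H4 forms and O4-H4 breaks, and H4 has gone from O4 to O11. C5-O4 rises to a double bond, and C3-O11 drops to a single bond. C5 ends with its one hydrogen and a double bond to O4, which makes an aldehyde group that was not there at the start. C3 ends with four neighbours: the ethyl group, two hydroxyl groups and the unlabelled carbon. The carboxyl group is gone. The unlabelled carbon and its two hydroxyl groups stay as they were, and so does the hydroxyl group that C3 carried from the start. At the transition state the reacting atoms C1, C3, O11, H4, O4 and C5 form a ring of six atoms, and the unlabelled carbon is outside that ring.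

Now lay the two drawings next to each other and check what they share. Each starts from an open chain, and each ends with a new carbon-carbon bond between atoms that had others between them at the start. Each forms two bonds. Each turns one drawn double bond into a single bond, a carbon-carbon one in the first reaction and a carbon-oxygen one in the second. Each keeps groups that stand outside the changes: the methyl groups in the first reaction, the two hydroxyl groups on the unlabelled carbon in the second.

They part on other points. The first molecule holds three nitrogens and no oxygen, the second five oxygens and no nitrogen. The first reaction breaks one bond, between nitrogen and carbon; the second breaks two, one between carbons and one between oxygen and hydrogen. The first drawing trades a double bond for a ring; the second has one double bond on each side and no ring on either. The ring at the transition state has four atoms in the first reaction and six in the second. H4 is a member of the second ring. Side by side, one or more of the bonds that form or break in the second reaction end at a hydrogen atom, in the first reaction none does; both start from one molecule and end as one; the two are paired because their electronic barriers lie within 5.0 kcal/mol, their heavy atoms within three, they share no molecule and are not of one class.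

All barriers here stand at ωB97M-V/def2-TZVP on geometries from B3LYP-D3(BJ)/def2-SVP in the gas phase; each barrier is counted from the minimum at the reactant end of the path. A frequency calculation at B3LYP-D3(BJ)/def2-SVP gives the zero-point and thermal terms; the temperature is 298.15 K. Start with the chain whose two ends meet and whose ring of three atoms closes. For the first reaction, in kcal/mol: 78.1 in electronic energy, 76.4 with zero-point energy, 75.5 as an enthalpy, 78.6 as a free energy (harmonic, 1 atm), 77.7 as a free energy (low modes after Grimme, 1 M). From electronic energy to free energy, the second reaction's barrier in kcal/mol reads 80.1 (electronic energy), 75.3 (zero-point energy added), 75.3 (enthalpy), 75.8 (free energy, harmonic, 1 atm), 75.5 (free energy, low modes after Grimme, 1 M). Go back to the arrows of the two drawings and count what stands on each side. A move of the standard state from 1 atm to 1 M changes neither free-energy barrier: one species goes in and one saddle point comes out in each reaction. Apart from the standard state, the last step moves the first reaction's barrier by -0.9 and the second's by -0.3 kcal/mol: the low modes' treatment after Grimme.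

In electronic energy the second reaction's barrier is the higher by 2.0 kcal/mol; in free energy (low modes after Grimme, 1 M) the first reaction's is, by 2.2 kcal/mol: the order has turned round. Zero-point energy changes the first reaction's barrier less the second's by +3.1, the step to enthalpy by -0.9, the step to free energy by +2.6 and the last step by -0.6 kcal/mol: +4.2 kcal/mol in all, from -2.0 kcal/mol in electronic energy to +2.2 kcal/mol in free energy (low modes after Grimme, 1 M); a plus raises the first reaction's barrier against the second's. Of the four steps zero-point energy moves the gap most; that step leads in 74 of every 100 pairs of this kind (a hydrogen at the changing bonds in one reaction alone; both from one molecule to one) drawn as this one is, computed alike, in which one step leads at all; the parts of zero-point energy and of the step to enthalpy have opposite signs. With zero-point energy the second reaction's barrier changes by -4.8 and the first reaction's by -1.7 kcal/mol: the lower step, by 3.1 kcal/mol, is the second reaction's. O4-H4 is the bond of the hydroxyl group on C5, the carbon that carries the ethyl group through C1 at the left of the second drawing. Counted on the optimised structures, the first reaction has thirteen modes above 2,500 cm-1 in the reactant and thirteen at the saddle point; the second has ten and nine; in both the first count equals the number of bonds to hydrogen atoms; O4-H4, the one bond to hydrogen that breaks in the second reaction, stands beside one such mode that is missing at its saddle point; the first reaction has no bond to hydrogen that breaks and keeps every such mode. The second drawing carries H4 from O4 to O11. Sorted into bonds to hydrogen and everything else, the first reaction's zero-point step has -1.0 from the modes above 2,500 cm-1 and -0.7 kcal/mol from all other modes together, the second's -5.2 and +0.4 kcal/mol: the part of the modes above 2,500 cm-1 is the lower in the second reaction, by 4.2 kcal/mol. Our pair carries a hydrogen between two oxygen atoms in one drawing and leaves every hydrogen in place in the other, and in this pair, as in 79 of 100 of its kind, the lower zero-point step is that of the reaction with a hydrogen among the atoms whose bonds form or break; here every pair of the kind is counted, whichever step leads, and only the two zero-point steps are compared. The modes above 2,500 cm-1 are the stretches of the bonds to hydrogen; in the second reaction the hydrogen whose bond breaks has no such stretch at the saddle point, and that stretch's zero-point energy comes off the barrier; of the 4.2 kcal/mol that the modes above 2,500 cm-1 put between the two zero-point steps, all other modes together take back 1.1 kcal/mol.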